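`CC(=O)/[CH:3]=[CH:4]/[O:7][CH2:8]/[CH:5]=[CH:2]\C`

An acetyl group sits on C3 and a methyl group on C2 in the step `CC(=O)/[CH:3]=[CH:4]/[O:7][CH2:8]/[CH:5]=[CH:2]\C>>CC(=O)[C@H:3]([C@H:2](C)[CH:5]=[CH2:8])[CH:4]=[O:7]`. As drawn, from left to right, this step is a Claisen-type [3,3]-sigmatropic rearrangement of an allyl vinyl or allyl aryl ether, sulfide or amine.

What else stands on the six reacting atoms of the reactant? C3 and C4 are the two carbons of one alkene. C3 carries a hydrogen and the acetyl group, whose carbonyl carbon is bonded directly to C3. C4 carries a hydrogen and the ether oxygen O7. On its other side O7 is bonded to C8, a methylene carbon. C8 is joined to C5, and C5 and C2 are the two carbons of the second alkene. C5 carries one hydrogen, and C2 carries one hydrogen and the methyl group. The chain of reacting atoms therefore runs C3, C4, O7, C8, C5, C2, and each of its two ends bears a carbon group from outside the chain.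

Which bonds form and which break? One bond forms: C3-C2 joins the two ends of the chain. One bond breaks: O7-C8 is lost, and with it the ether linkage.

Which bonds change their order? C4-O7 rises to a double bond, and C4 becomes the carbon of an aldehyde group. C8-C5 rises to a double bond, and C8 becomes the methylene end of a vinyl group. C3-C4 drops to a single bond, and C5-C2 drops to a single bond.

What does the product carry at these atoms? C3 has a hydrogen, the acetyl group, the aldehyde group through C4, and C2. C2 has a hydrogen, the methyl group, C3, and the vinyl group through C5. Each of these two carbons bears four different groups, and the product is drawn with both configurations defined. Neither the reactant nor the product contains a ring as drawn.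

What shape do the reacting atoms take on the way? At the saddle point C3, C4, O7, C8, C5 and C2 form a ring of six atoms, a chair, with the carbonyl of the acetyl group s-cis to the reacting C3-C4 double bond.

How far have the bonds come there, and where does this step stand among its like?

How far a bond has come means the share that it has made of its change in Wiberg bond order between the path's two ends; energies are electronic, at B3LYP-D3(BJ)/def2-SVP, in the gas phase, counted from the minimum at the reactant end of the path. 26.1 kcal/mol up to the saddle point, -6.9 kcal/mol from end to end of the path. The saddle point has C3-C2 at 2.47 Å (bond order 0.24) and O7-C8 at 2.02 Å (bond order 0.35). 44%: so far, on the mean, the two forming and breaking bonds have come at the saddle point; over 2,117 steps of the class, computed alike, the median is 44%, and the middle eight tenths run from 37% to 54%: this step lies inside that span. Of these steps the half with a reaction energy of -16.3 kcal/mol or under has its saddle points at a median of 41%, the other half at 46%: in this class the bonds have come less far at the saddle points of the more downhill steps; this step is of the less downhill half. Beside two other classes computed alike, from the most downhill on, each with its median reaction energy and the median of how far the bonds have come at its saddle points: 1,461 steps of the kind a 1,3-dipolar cycloaddition of a nitrile oxide to an alkene: -34.6 kcal/mol, 26%; this step's own class, 2,117 steps: -16.3 kcal/mol, 44%; 409 steps of the kind a retro-hetero-Diels-Alder loss of carbon dioxide from a 3,6-dihydro-2-pyranone to a diene: -0.4 kcal/mol, 53%. In this step's class the bonds have come within 10 points of the class's median in eight of ten or more of the steps: so much to allow for on a next step of the class; less far the more downhill that next step is. At the more reliable ωB97M-V/def2-TZVP the median reaction energy for the 1,3-dipolar cycloaddition of a nitrile oxide to an alkene would be about -45 kcal/mol in place of -34.6 kcal/mol.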